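In `C[C:4](N)=[O:9].[H]/N=[CH:1]/[CH2:3]N>>[H]/N=[CH:1]/[O:9][C:4](C)(N)[CH2:3]N`, which bonds have to be made, which have to be broken, and what do the reacting atoms carry?

C3-C4 and C1-O9 have to be made, C3-C1 has to be broken, and C4-O9 drops to a single bond. The steps classed with this one are steps that start from two molecules, taken from a public data set and computed anew; they share one pattern of bonds with it: a carbon-carbon bond forms, a carbon-oxygen bond forms, a carbon-carbon bond breaks and a carbon-oxygen double bond becomes a single bond. The class takes in which changing bonds share an atom and leaves out all else in a structure; in size the members go up to 10 non-hydrogen atoms.

Take the two molecules one at a time. The molecule on the left is acetamide: C4 is its carbonyl carbon, O9 is its carbonyl oxygen, and C4 also bears a methyl group and an amino group. The molecule beside it is a chain of two carbons with a nitrogen at each end. C1 is an imine carbon: it bears one hydrogen and is double-bonded to a nitrogen that carries a hydrogen of its own. C3 is a methylene carbon, joined to C1 and bearing an amino group.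

At the saddle point the reacting atoms C1, C3, C4 and O9 form a ring of four atoms.

What is new in the product is the oxygen link: O9 now joins C1 to C4. C4 now bears four single bonds, to the methyl group, the amino group, O9 and C3, and C3 bears C4 in place of C1.

The two barriers are taken from the separated molecules; one level serves throughout, B3LYP-D3(BJ)/def2-SVP, for geometries and harmonic frequencies too; free energies are for ideal gases at 1 atm each, 298.15 K; in this class two molecules meet at the saddle point. To reach a free energy of activation the electronic barrier is corrected for zero-point energy, for thermal enthalpy and, through minus the temperature times its change, for entropy. +13.9 kcal/mol: that is the correction of this step, whose barrier is 78.4 kcal/mol in electronic energy and 92.3 kcal/mol in free energy. At the saddle point the two partners travel and tumble as one body; the free motion that is lost shows in the entropy term, +14.9 kcal/mol by itself. Among 72 steps of this class the correction runs from +11.1 kcal/mol to +15.2 kcal/mol in four cases of five, with +13.2 kcal/mol as its median; the step told here lies inside that range. On a further step of the class add 13.2 kcal/mol to the electronic barrier and keep a margin of 2.1 kcal/mol: that held in at least four of five counted steps. The rule's answer for this step is 91.6 kcal/mol, the calculated barrier 92.3 kcal/mol; they part by 0.7 kcal/mol: inside the margin.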